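Student: How close can somebody come to the barrier and the transition-state geometry of this cycloaddition with nothing but the drawn structures?

Let us begin with what the forecaster could see, and what not. It had the two drawn reactants, the drawn product, the list of bonds that change, and the level and medium of the calculation. It had no energy, no length and no bond order. The reaction is `COC(=O)[C:8](C)=[N+:9]=[N-:1].FC(F)(F)[C:7]#[CH:5]>>COC(=O)[C@:8]1(C)[N:9]=[N:1][CH:5]=[C:7]1C(F)(F)F`. To fix the names, partner A is `COC(=O)[C:8](C)=[N+:9]=[N-:1]`, which bears N1, C8 and N9, and partner B is `[CH:5]#[C:7]C(F)(F)F`, which bears C5 and C7. Read off the drawings, the diazo carbon C8 carries a methyl group and a methyl ester group, and N1 is the terminal nitrogen. In the alkyne, C7 carries the trifluoromethyl group and C5 carries the hydrogen. The bond C8-C7 forms and the bond N1-C5 forms, so a five-membered ring with two nitrogen atoms closes, and C8 ends up with four non-hydrogen neighbours. At the saddle point the reacting atoms lie in a ring of five, with the ester carbonyl group in the s-trans arrangement relative to the C8-N9 bond.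

Now the reasoning toward the barrier. The forecaster reasoned that the ester group pulls density away from the diazo carbon, and it reasoned that the trifluoromethyl group leaves the alkyne short of electrons as well. To the forecaster the pairing was therefore mismatched, so that neither frontier-orbital interaction should be strongly helped. It also expected the methyl group on the diazo carbon to get in the way of the new carbon-carbon bond and to have to bend away as that carbon pyramidalizes. The barrier should then sit in the middle to upper range for cycloadditions of this type.

For the two lengths, the forecaster argued that the trifluoromethyl group polarizes the alkyne toward an electrophilic hydrogen-bearing carbon. It thought the terminal nitrogen a reasonable donor, while the carbon-carbon contact was expected to be hampered by the three groups around it. The nitrogen-carbon distance should then be the shorter of the two. Because both distances would lie between the product values and those of separated molecules, with an alkyne expected to bend only a little, the forecaster judged the transition state to be central.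

Now to what the calculation has. Geometry comes before energy, beginning with the carbon-carbon contact. The optimised saddle point has C8-C7 at 2.29 Å at the transition state, against C8-C7 at 1.50 Å at the product end of the path. The blind forecast of 2.35 Å for C8-C7 at the transition state is 0.06 Å longer than the calculated value and counts as a hit. The other new contact is found as N1-C5 at 2.21 Å, and it ends as N1-C5 at 1.43 Å at the product end of the path. For this second length, the blind forecast of 2.20 Å for N1-C5 at the transition state is 0.01 Å shorter than the calculated value and counts as a hit.

Next, the energy. A word on conventions: barriers are counted from the separated molecules; unless something else is named they are given in electronic energy, in the gas phase, at PBE0-D3(BJ)/def2-TZVP//B3LYP-D3(BJ)/def2-SVP. At the level of the geometry itself, the calculation splits the climb into parts: the 17.5 kcal/mol of electronic energy to distort partner A, the 11.9 kcal/mol of electronic energy to distort partner B and the electronic interaction energy of -20.6 kcal/mol between them add up to the barrier of 8.8 kcal/mol in electronic energy above the separated molecules at B3LYP-D3(BJ)/def2-SVP in the gas phase. With the bigger basis set, the saddle point stands at a barrier in electronic energy above the separated molecules at PBE0-D3(BJ)/def2-TZVP//B3LYP-D3(BJ)/def2-SVP in the gas phase that comes to 12.6 kcal/mol. On this height, the blind forecast of 18.0 kcal/mol for the barrier in electronic energy above the separated molecules at PBE0-D3(BJ)/def2-TZVP//B3LYP-D3(BJ)/def2-SVP in the gas phase lies 5.4 kcal/mol over the calculated value. The ring closure as a whole comes with a reaction energy of -54.4 kcal/mol in electronic energy between the separate, relaxed molecules of the two sides at PBE0-D3(BJ)/def2-TZVP//B3LYP-D3(BJ)/def2-SVP in the gas phase.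

What remains is how far the bonds have come at the saddle point. Here the charges are IAO charges and the bond orders are of Wiberg's kind, in the IAO basis, at B3LYP-D3(BJ)/def2-SVP. For the two new bonds, the bond order of C8-C7 at the transition state, 0.28, and that of N1-C5, 0.30, are about the same. Measured against the product, on average the two forming bonds stand at 27% of their change in bond order at the transition state, and the computed structure carries a synchronicity of 0.98 at the transition state. As to charge flow, partner A has given up 0.15 e of charge at the transition state. Turning to where the saddle point lies on the path: the blind forecast that the transition state would be central does not hold: this is an early transition state.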